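Two bonds have to be made in `CC(=O)[C:1]#[N+:9][O-:3].CS[CH:7]=[CH2:6]>>CS[C@H:7]1[O:3][N:9]=[C:1](C(C)=O)[CH2:6]1`: C1-C6 and O3-C7. The step drawn here, read from left to right, is a 1,3-dipolar cycloaddition of a nitrile oxide to an alkene. The nitrile oxide `CC(=O)[C:1]#[N+:9][O-:3]` offers a chain of three reacting atoms, C1, N9 and O3. C1 is joined to N9 by a triple bond and bears an acetyl group, attached through its carbonyl carbon. N9 carries a formal positive charge, and O3, a terminal oxygen, carries a formal negative charge. The alkene `[CH2:6]=[CH:7]SC` offers two reacting atoms, C6 and C7, joined by a double bond. C6 is a methylene end with two hydrogens. C7 bears one hydrogen and a methylsulfanyl group, attached through sulfur. As drawn, the carbon end of the nitrile oxide, C1, is joined to the methylene end, C6, and the oxygen end, O3, is joined to C7, the alkene carbon that bears sulfur. At the saddle point the reacting atoms form a ring of five atoms. C1-N9 drops to a double bond, and C6-C7 drops to a single bond. N9-O3 is drawn as a single bond on both sides of the reaction. The product has a new five-membered ring made up of O3, N9, C1, C6 and C7. In that ring C1 keeps the acetyl group, C6 is a methylene carbon, and C7 holds O3, sulfur and its hydrogen as a stereocentre of drawn configuration; N9 and O3 carry no formal charge. Barriers from the complex of the two partners, in electronic energy, in the gas phase, on geometries optimised at B3LYP-D3(BJ)/def2-SVP. The two molecules first bind to a complex that lies 8.6 kcal/mol below them at B3LYP-D3(BJ)/def2-SVP; from the separated molecules the saddle point stands at 1.2 kcal/mol: the barriers here count from the complex, where the climb starts. Keep basis-set superposition in mind: with a double-zeta basis, partners that sit close use each other's basis functions, so the complex and the saddle point both come out a few kcal/mol too low relative to the separated molecules. Between B3LYP-D3(BJ)/def2-SVP and B3LYP-D3(BJ)/def2-TZVP this step's barrier moves by -0.4 kcal/mol: from 9.8 kcal/mol to 9.4 kcal/mol. Its class, 1,474 steps computed alike, has a median of +0.7 kcal/mol for that change, with eight of ten from +0.1 kcal/mol to +1.2 kcal/mol: this step lies under the lower end of that span. What to allow for on a next step of this class computed alike: 0.6 kcal/mol around the barrier at B3LYP-D3(BJ)/def2-SVP with the class's median added, as in eight of ten or more of these steps. For this step the sum is 10.5 kcal/mol and the barrier at B3LYP-D3(BJ)/def2-TZVP 9.4 kcal/mol: 1.1 kcal/mol apart, outside the allowance; with nothing added the two barriers lie 0.4 kcal/mol apart; this step is one of the 1,474 steps counted.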